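Three bonds change in `C1COC([C:9]#[CH:3])O1.C[S:7][OH:8]>>C[S@:7]([C:9](C1OCCO1)=[CH2:3])=[O:8]`: C3-H8 and C9-S7 form, and O8-H8 breaks. H8 passes from O8 to C3, and S7 attaches to C9.

The companion reaction is `Fc1c(F)c(F)c([C:9]#[CH:3])c(F)c1F.C[S:7][OH:8]>>C[S@:7]([C:9](c1c(F)c(F)c(F)c(F)c1F)=[CH2:3])=[O:8]`. The two differ in one group, the one on C9: it is 1,3-dioxolan-2-yl in the one reaction and pentafluorophenyl in the other. The change sits on an atom that gains a bond, and C3 stands next to it. What does this exchange do to the barrier? And what differs between the two transition states, bond by bond?

Take the barrier. For the energies, barriers are counted from the complex of the two partners; unless something else is named they are given in electronic energy, in the gas phase, at ωB97M-V/def2-TZVP//B3LYP-D3(BJ)/def2-SVP. In the calculation, from the pentafluorophenyl member to the 1,3-dioxolan-2-yl member the barrier in electronic energy above the complex of the two partners at ωB97M-V/def2-TZVP//B3LYP-D3(BJ)/def2-SVP in the gas phase goes down by 3.5 kcal/mol, from 18.7 kcal/mol to 15.2 kcal/mol.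

Now the transition states, and for them by bond order is meant the Wiberg bond order in the IAO basis, by charge the IAO charge, at B3LYP-D3(BJ)/def2-SVP. What does the bond on the carbon carrying the group look like? In the optimised structures, C9-S7 at the transition state of the 1,3-dioxolan-2-yl member, 2.32 Å, is shorter than that bond at the transition state of the pentafluorophenyl member, 2.43 Å. At C9 itself, the computed charges differ as well: the charge on C9 at the transition state of the pentafluorophenyl member, -0.03 e, is more positive than that at the transition state of the 1,3-dioxolan-2-yl member, -0.09 e.

Then the neighbouring carbon, C3, where H8 arrives. How long is C3-H8 at this point? C3-H8 at the transition state of the 1,3-dioxolan-2-yl member, 1.57 Å, is longer than that bond at the transition state of the pentafluorophenyl member, 1.43 Å. The charge at that atom comes next: the charge on C3 at the transition state of the 1,3-dioxolan-2-yl member, -0.35 e, is more negative than that at the transition state of the pentafluorophenyl member, -0.31 e. What of S7, O8 and H8? The two members are about the same in the charge on S7, the charge on O8 and the charge on H8, all at the transition state.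

How evenly do the bonds change within each member? At the transition state of the 1,3-dioxolan-2-yl member, C9-S7 is further along than C3-H8, and at the transition state of the 1,3-dioxolan-2-yl member, C9-S7 is further along than O8-H8. What of the two bonds to H8 taken as a pair? O8-H8 and C3-H8 are about equally far along at the transition state of the 1,3-dioxolan-2-yl member; at the transition state of the pentafluorophenyl member, O8-H8 and C3-H8 are about equally far along.

Where on the path does each saddle point stand? The transition state of the 1,3-dioxolan-2-yl member is early, and the transition state of the pentafluorophenyl member is central. And where does each step end? As computed, the reaction energy in electronic energy between the minima at the two ends of the path at ωB97M-V/def2-TZVP//B3LYP-D3(BJ)/def2-SVP in the gas phase for the 1,3-dioxolan-2-yl member, -28.4 kcal/mol, is lower than that for the pentafluorophenyl member, -25.1 kcal/mol.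

That leaves O8-H8, the bond that breaks. How far has H8 moved off O8 in each member? At the saddle points, O8-H8 at the transition state of the 1,3-dioxolan-2-yl member, 1.09 Å, is shorter than that bond at the transition state of the pentafluorophenyl member, 1.17 Å. Does the O8-H8 distance at the transition state go along with the barrier here?

In this pair the lower barrier in electronic energy above the complex of the two partners at ωB97M-V/def2-TZVP//B3LYP-D3(BJ)/def2-SVP in the gas phase goes with the shorter O8-H8 distance at the transition state.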